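Let us take this case slowly, starting from what is drawn. You have two molecules: carbon monoxide, `[C-:6]#[O+:8]`, and the enol-type chain `N/C=[C:4](\O)[NH:1]O`. Look at what sits on the reacting atoms. C4 is one end of a carbon-carbon double bond. It carries a hydroxyl group, and its neighbour across the double bond carries an amino group. C4 is also bonded to N1, and N1 bears one hydrogen and a hydroxyl group of its own. In carbon monoxide, C6 is drawn with a negative formal charge and O8 with a positive one.

Now look at the product, `N/C=[C:4](\O)[C:6](=[O:8])[NH:1]O`. What is different? C6 stands between C4 and N1. So the bond C6-C4 forms, the bond N1-C6 forms, and the bond N1-C4 breaks. Carbon monoxide has been inserted into the link between the carbon and the nitrogen. At the transition state C6, C4 and N1 make a ring of three atoms, and O8 hangs outside that ring on C6.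

That leaves you with questions the drawing cannot answer. Where do the three atoms stand at the two ends of the stretch in which the bonds change? Where on that stretch does the transition state lie? Do the bonds change in one go or in separate stages? And how high is the barrier?

Two conventions are needed to walk the path. For the bonding, by bond order is meant the Wiberg bond order in the IAO basis, by charge the IAO charge. For the heights, energies are given in electronic energy at B3LYP-D3(BJ)/def2-SVP in the gas phase, unless something else is named, and a barrier is counted from the complex of the two partners.

Start at the reactant end and watch the triangle of C6, C4 and N1. What are the two distances from C6, and what is the state of the bond that is to break? In the calculation, 2% into the stretch of the path in which the bonds change, the electronic energy at B3LYP-D3(BJ)/def2-SVP in the gas phase stands at 5.4 kcal/mol above the complex of the two partners; C6-C4 is 2.58 Å long (bond order 0.03), N1-C6 is 2.28 Å long (0.19), N1-C4 is 1.43 Å long (1.00).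

How are the changes spread over the path? The computed answer is that along the path the bonds change in one stage. You can also ask each bond where its own midpoint lies. For the bond from nitrogen to the incoming carbon, N1-C6 reaches half of its change at 51% of the stretch of the path in which the bonds change. For the new carbon-carbon bond, C6-C4 reaches half of its change at 61% of that stretch. For the bond being given up, N1-C4 reaches half of its change at 71% of that stretch.

And the saddle point itself, where is it? On this path the transition state lies at 70% of that stretch. Seen through the bonds, judged by how far the bond changes have come, the transition state is late. What about the two bonds at nitrogen there? The computed bond orders say that at the transition state, N1-C4 is less advanced than N1-C6.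

Next, go to the product end and look at the same three distances once again, and at the energy that remains. There, 98% into the stretch of the path in which the bonds change, the electronic energy at B3LYP-D3(BJ)/def2-SVP in the gas phase stands at 37.0 kcal/mol above the complex of the two partners; C6-C4 is 1.54 Å long (bond order 0.91), N1-C6 is 1.37 Å long (1.21), N1-C4 is 2.05 Å long (0.09).

Finally, the height of the pass. The path you have just walked has a barrier of 60.7 kcal/mol in electronic energy above the complex of the two partners at B3LYP-D3(BJ)/def2-SVP in the gas phase. On the same geometries, the second method yields a barrier of 73.2 kcal/mol in electronic energy above the complex of the two partners at ωB97M-V/def2-TZVP//B3LYP-D3(BJ)/def2-SVP in the gas phase.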